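`CC[C:6]#[C:7][CH2:8][B:9](OC)OC.FC(F)(F)[CH:5]=[O:2]`

I start with the drawing. C8 is a methylene carbon that carries boron B9, and B9 bears two methoxy groups. Next to C8 stand C7 and C6, the two carbons of the triple bond, and C6 bears an ethyl group. In the other molecule, C5 is the carbonyl carbon, double-bonded to O2 and bearing a trifluoromethyl group. Here is the reaction as drawn: `CC[C:6]#[C:7][CH2:8][B:9](OC)OC.FC(F)(F)[CH:5]=[O:2]>>CC[C:6](=[C:7]=[CH2:8])[C@@H:5](C(F)(F)F)[O:2][B:9](OC)OC`

I go through the changes atom by atom. Two bonds form: C6-C5 and B9-O2. C8-B9 breaks. C6-C7 drops to a double bond, and C7-C8 rises to a double bond. O2-C5 drops to a single bond.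

The step drawn here, read from left to right, is a propargylboration of an aldehyde, in which the far end of the triple bond takes the carbonyl carbon over a ring of six.

This step has one saddle point, so what can I still ask? How high is the barrier? Which kind of energy do I quote? From which starting point do I count?

I fix my convention now: unless something else is named, barriers are counted from the separated molecules and given in electronic energy, in the gas phase, at ωB97M-V/def2-TZVP//B3LYP-D3(BJ)/def2-SVP. I begin with the bare electronic energy, and the calculation gives a barrier that comes to 8.9 kcal/mol above the separated molecules, in electronic energy at ωB97M-V/def2-TZVP//B3LYP-D3(BJ)/def2-SVP in the gas phase.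

Zero-point energy is my next stop. With it, I write down a barrier that comes to 9.7 kcal/mol above the separated molecules, in electronic energy with zero-point energy at ωB97M-V/def2-TZVP//B3LYP-D3(BJ)/def2-SVP in the gas phase.

Then I take enthalpy. For this kind of energy, I note a barrier that comes to 8.9 kcal/mol above the separated molecules, in enthalpy at ωB97M-V/def2-TZVP//B3LYP-D3(BJ)/def2-SVP in the gas phase.

The free energy of activation is the free energy of the saddle point minus the free energy of the starting state, with the thermal terms of both included. The computed value is a barrier that comes to 24.9 kcal/mol above the separated molecules, in free energy (harmonic, 1 atm) at ωB97M-V/def2-TZVP//B3LYP-D3(BJ)/def2-SVP in the gas phase.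

What about the low modes? Treating them after Grimme, I reach a barrier that comes to 24.7 kcal/mol above the separated molecules, in free energy (low modes after Grimme, 1 atm) at ωB97M-V/def2-TZVP//B3LYP-D3(BJ)/def2-SVP in the gas phase.

The standard state is the last thing I vary in the kind of energy. The harmonic treatment now gives a barrier that comes to 23.0 kcal/mol above the separated molecules, in free energy (harmonic, 1 M) at ωB97M-V/def2-TZVP//B3LYP-D3(BJ)/def2-SVP in the gas phase. The Grimme treatment now gives a barrier that comes to 22.8 kcal/mol above the separated molecules, in free energy (low modes after Grimme, 1 M) at ωB97M-V/def2-TZVP//B3LYP-D3(BJ)/def2-SVP in the gas phase.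

Now I move the zero. From this zero, I find a barrier that comes to 15.4 kcal/mol above the complex of the two partners, in electronic energy at ωB97M-V/def2-TZVP//B3LYP-D3(BJ)/def2-SVP in the gas phase. Free energy from this zero gives a barrier that comes to 18.9 kcal/mol above the complex of the two partners, in free energy (harmonic, 1 atm) at ωB97M-V/def2-TZVP//B3LYP-D3(BJ)/def2-SVP in the gas phase.

How far apart do the two zeros lie? Counted from the complex of the two partners the barrier in electronic energy at B3LYP-D3(BJ)/def2-SVP in the gas phase is 10.0 kcal/mol higher than counted from the separated molecules. One caution: in a basis of this size each partner borrows the other's basis functions once the two are close, which lowers the complex and the transition state by a few kcal/mol against the separated molecules (basis-set superposition).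

Where does the step lead? The step has a -41.1 kcal/mol reaction energy between the minima at the two ends of the path, in electronic energy at ωB97M-V/def2-TZVP//B3LYP-D3(BJ)/def2-SVP in the gas phase. The step also shows a -42.7 kcal/mol reaction energy between the minima at the two ends of the path, in electronic energy at B3LYP-D3(BJ)/def2-SVP in the gas phase.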